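`C1CN(Cc2ccccc2)C[C@@H:2]1[C:7](=[O:4])[NH:5][c:3]1c(ccc[c:1]1C)C`

Your molecule holds three rings. A benzene ring with a methyl group on each carbon beside C3 is bonded through C3 to N5; N5 also carries H5 and the carbonyl carbon C7, and C7 is bonded to C2 of a pyrrolidine ring, whose nitrogen carries a benzyl group, the third ring. Here it is: `C1CN(Cc2ccccc2)C[C@@H:2]1[C:7](=[O:4])[NH:5][c:3]1c(ccc[c:1]1C)C`

What moves? What happens here is a turn around the bond from carbon to nitrogen of an N-aryl amide. The axis is C7-N5, with H5 and C3 on one end and O4 and C2 on the other. Both geometries and energies stem from the neural network potential OrbMol v2.

The forecaster, given only the drawing and the motion, saw H5 beside O4 at the outset, which left the aryl group next to C2 in the less favoured cis-type arrangement, and took the motion to carry the amide toward its usual form with C3 beside O4. The climb, the forecaster reasoned, came mainly from breaking the overlap between the lone pair on N5 and the carbonyl, and a simple secondary amide served as the yardstick. Three things were thought to cut that cost here: the aryl group competed weakly for the lone pair and could interact with it again at the transition state as the ring adjusted between its methyl groups; the outset already carried strain from the aryl group lying against C2; and the crowded amide relaxed as it twisted. The pyrrolidine nitrogen and the benzyl group were judged too remote to matter much, apart from possible weak contacts with H5. The forecaster therefore settled on a barrier somewhat under that of the simple amide, with C7-N5 losing its partial double-bond character and stretching almost to a single bond.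

How tall is the climb? The scale is gas-phase electronic energy, from the first minimum. The molecule crosses a 16.6 kcal/mol barrier. The path was traced from one initial conformer. For the barrier the forecast stood at 15.0 kcal/mol, 1.6 kcal/mol too low. The end lies at -0.3 kcal/mol against the start, which counts as level.

Which atoms change sides? H5 and C3 trade places: H5 is on the side of O4 at the outset, C3 at the finish. The torsion angle O4-C7-N5-H5 runs from about -5° through 53° at the top to about 170°. At the outset the torsion angle O4-C7-N5-C3 is about 180°, at the top -64°, at the finish about 5°. At the top H5 and C3 straddle the carbonyl plane and lean toward O4.

What happens along the axis? C7-N5 is 1.37 Å at the outset, 1.46 Å at the top and 1.37 Å at the finish. The guess of 1.44 Å for the axis at the saddle point turned out 0.02 Å too short. At the outset the sum of the three bond angles at N5 is 360°, at the top about 325°, at the finish 358°. C7-O4 goes from 1.22 Å through 1.20 Å at the top to 1.22 Å. C7-C2 measures 1.51 Å at the top, against 1.51 Å at the outset and 1.52 Å at the finish. C7-C2 turns as well on the way. Only one of the two ways over the top was calculated. At the outset the twist about C3-N5 (zero when flat) is about 80°, at the top about 90°, at the finish about 70°. The potential imitates ωB97M-V in def2-TZVPD.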